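One group is exchanged between these two reactions: where `COCC1(S)CC1` carries a methoxymethyl group, `CCC(=O)C1(S)CC1` carries a propanoyl group. Each group hangs on a carbon of a three-membered ring. The other molecule, `[O-][O+]=C1CCC1`, stays the same in both reactions. For the propanoyl member the step is drawn as `C1C[C:7](=[O+:9][O-:1])C1.CCC(=O)C1([SH:4])CC1>>CCC(=O)C1([S:4][C:7]2([O:9][OH:1])CCC2)CC1`, and the methoxymethyl member is drawn alike. C7-S4 forms, O1-H4 forms and S4-H4 breaks, while C7-O9 drops to a single bond. The varied group sits on the carbon next to S4, the atom at which C7-S4 forms and S4-H4 breaks; no bond of the group itself is made or broken.

Four questions stand open. How high is the barrier in each member? How far has each bond come at the transition state? What charge does S4 carry there? Where does each step end?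

Unless the sentence names something else, read every energy as electronic energy at ωB97M-V/def2-TZVP on geometries from B3LYP-D3(BJ)/def2-SVP in the gas phase and every barrier as measured from the separated molecules. In the calculation, going from the methoxymethyl member to the propanoyl member raises the barrier in electronic energy above the separated molecules at ωB97M-V/def2-TZVP//B3LYP-D3(BJ)/def2-SVP in the gas phase by 1.1 kcal/mol, from -7.2 kcal/mol to -6.1 kcal/mol. Beside this stands a second pair of energies: the barrier in electronic energy above the separated molecules at B3LYP-D3(BJ)/def2-SVP in the gas phase for the methoxymethyl member, -13.4 kcal/mol, is lower than that for the propanoyl member, -12.0 kcal/mol.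

For what follows on bonds and charges, by bond order is meant the Wiberg bond order in the IAO basis, by charge the IAO charge, at B3LYP-D3(BJ)/def2-SVP. The transition state is early in both members. The questions begin at S4, the atom next to the varied group's carbon. How far have its two bonds come in the methoxymethyl member? At the transition state of the methoxymethyl member, S4-H4 and C7-S4 are about equally far along. The hydrogen H4 moves on to O1 in both members, and the next question is how its two bonds compare. At the transition state of the methoxymethyl member, O1-H4 and S4-H4 are about equally far along, and O1-H4 and S4-H4 are about equally far along at the transition state of the propanoyl member. Side by side, the two members are about the same in the share of its change in bond order that C7-S4 has made, the share of its change in bond order that O1-H4 has made, the share of its change in bond order that S4-H4 has made, the charge on O1 and the charge on H4, all at the transition state.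

The step ends in `CCC(=O)C1([S:4][C:7]2([O:9][OH:1])CCC2)CC1` and in `COCC1([S:4][C:7]2([O:9][OH:1])CCC2)CC1`, each with S4 bonded to C7, O1 bonded to the former H4, and O9 between C7 and O1. For these products, the reaction energy in electronic energy between the separate, relaxed molecules of the two sides at ωB97M-V/def2-TZVP//B3LYP-D3(BJ)/def2-SVP in the gas phase for the propanoyl member, -48.5 kcal/mol, is higher than that for the methoxymethyl member, -52.1 kcal/mol.

Back at the transition state, C7 and S4 remain to be looked at. The carbon end of the new bond has 0.35 e on C7 at the transition state of the methoxymethyl member and 0.33 e on C7 at the transition state of the propanoyl member. At the sulfur end, the charge on S4 at the transition state of the methoxymethyl member, -0.16 e, is more negative than that at the transition state of the propanoyl member, -0.11 e. Does the charge on S4 at the transition state go along with the barrier in this pair?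

In this pair the lower barrier in electronic energy above the separated molecules at ωB97M-V/def2-TZVP//B3LYP-D3(BJ)/def2-SVP in the gas phase goes with the more negative charge on S4 at the transition state.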